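The case to be discussed is `[CH:1](COc1[c:3]cc(cc1N)[C@@H]1N(C(C)=O)N=C(C1)c1ccccc1Br)=[CH2:8]>>c12c(N)cc([C@H]3CC(c4c(Br)cccc4)=NN3C(=O)C)c[c:3]1[CH2:8][CH:1]CO2`. C3 is the radical carbon of the aromatic ring, and it sits next to the ring carbon that bears the allyloxy oxygen. The amino group stands on the other side of that oxygen-bearing carbon. C8 is the terminal methylene of the allyl group, and C1 is its inner alkene carbon, bonded to the methylene next to oxygen. The acetylated five-membered ring with its bromophenyl group is attached to the aromatic ring at a carbon meta to C3. The change drawn is a closure of a six-membered ring by an aryl radical on an allyl group. The bond C8-C3 forms, C8-C1 becomes single, and the drawn product carries its radical centre on C1.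

The forecaster reasoned that an aryl radical should be very reactive and that the transition state should be early, with a long forming bond. The forecaster expected the link through oxygen to add to the barrier, since it would have to bend for the radical orbital to reach C8. The forecaster judged the substituents too remote to matter much, and it assumed that freezing the allyl rotors would add to the free energy. The forecaster concluded that C8-C3 should stay long at the transition state.

For the alkene bond, the computed structures give C8-C1 at 1.32 Å at the path's reactant end, C8-C1 measuring 1.34 Å in the transition structure and C8-C1 measuring 1.48 Å at the product end of the path. For the new bond, they give C8-C3 of length 2.31 Å in the transition structure and C8-C3 measuring 1.51 Å at the product end. As for this distance, the blind forecast of 2.27 Å for C8-C3 at the saddle lay 0.04 Å too short.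

Both energies and geometries come from OrbMol v2 (a neural network potential). The scale is gas-phase free energy (Grimme's treatment of low modes, 1 atm and 298 K), from the path's first minimum. The step has an 8.1 kcal/mol barrier. The blind guess of 9.5 kcal/mol for the barrier lay 1.4 kcal/mol too high. For the step as a whole, the calculation shows a reaction energy of -36.9 kcal/mol from the first minimum to the last. The barrier rests on a single starting conformer. The potential imitates ωB97M-V/def2-TZVPD.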